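In `CCC[C:1]#[N+:5][S-:7]` a propyl group sits on C1, and N5 links C1 to the terminal S7. In `c1ccc([C:3]#[CH:2])nc1` a pyridyl ring sits on C3, joined through the ring carbon next to the ring nitrogen, while C2 carries only hydrogen. The drawn product is `CCC[c:1]1[n:5][s:7][cH:2][c:3]1-c1ccccn1`. The step drawn here, read from left to right, is a 1,3-dipolar cycloaddition of a nitrile sulfide to an alkyne. The new bonds are C1-C3 and S7-C2, which puts S7 on the hydrogen-bearing carbon and C1 on the pyridyl-bearing carbon. The product holds a five-membered ring of three carbons, one nitrogen and one sulfur, with the propyl group and the pyridyl ring on neighbouring ring carbons.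

From the structures one would expect a fast addition. The forecaster reasoned that the nitrile sulfide was a fragile, reactive dipole and that the pyridyl ring activated the alkyne. It reasoned that the electronic bias of that alkyne should push the dipole the other way, so this regiochemistry would be the less favored one, but that premise is probably mistaken, since the electron-poor pyridyl ring should make C2 the electrophilic carbon, which suits the nucleophilic S7. On the forecaster's premise, the barrier should sit slightly above what a small terminal alkyne would show. The forecaster argued that pi bonds of both partners were traded for two sigma bonds and an aromatic ring. The loss of the unstable dipole should add to that, and the reaction energy should come out negative.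

For the numbers, what follows is electronic energy at ωB97M-V/def2-TZVP on geometries from B3LYP-D3(BJ)/def2-SVP in the gas phase wherever nothing else is named, with each barrier counted from the separated molecules. The saddle point stands at a barrier in electronic energy above the separated molecules at ωB97M-V/def2-TZVP//B3LYP-D3(BJ)/def2-SVP in the gas phase that comes to 7.6 kcal/mol. The blind forecast of 11.0 kcal/mol for the barrier in electronic energy above the separated molecules at ωB97M-V/def2-TZVP//B3LYP-D3(BJ)/def2-SVP in the gas phase came out 3.4 kcal/mol too high.

The same saddle point also carries a barrier in electronic energy above the complex of the two partners at ωB97M-V/def2-TZVP//B3LYP-D3(BJ)/def2-SVP in the gas phase that comes to 17.2 kcal/mol. Counted from the complex of the two partners the barrier in electronic energy at B3LYP-D3(BJ)/def2-SVP in the gas phase is 11.9 kcal/mol higher than counted from the separated molecules. Keep basis-set superposition in mind: with a double-zeta basis, partners that sit close use each other's basis functions, so the complex and the saddle point both come out a few kcal/mol too low relative to the separated molecules. The next variable is the method applied to unchanged structures. With the saddle point and the minima on both sides kept as optimised at B3LYP-D3(BJ)/def2-SVP, the barrier in electronic energy above the separated molecules in the gas phase comes to 3.0 kcal/mol at B3LYP-D3(BJ)/def2-SVP, 8.3 kcal/mol at M06-2X/6-311+G(d,p), 4.6 kcal/mol at PBE0-D3(BJ)/def2-TZVP, 8.6 kcal/mol at ωB97X-D/6-311+G(d,p) and 7.6 kcal/mol at ωB97M-V/def2-TZVP. The shifts against the level of the geometries come next. Set against B3LYP-D3(BJ)/def2-SVP, M06-2X/6-311+G(d,p)//B3LYP-D3(BJ)/def2-SVP raises the barrier, counted from the separated molecules, by 5.3 kcal/mol, both in electronic energy in the gas phase. Set against B3LYP-D3(BJ)/def2-SVP, ωB97X-D/6-311+G(d,p)//B3LYP-D3(BJ)/def2-SVP raises the barrier, counted from the separated molecules, by 5.7 kcal/mol, both in electronic energy in the gas phase. Set against B3LYP-D3(BJ)/def2-SVP, PBE0-D3(BJ)/def2-TZVP//B3LYP-D3(BJ)/def2-SVP raises the barrier, counted from the separated molecules, by 1.6 kcal/mol, both in electronic energy in the gas phase.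

The path ends in the isothiazole ring. The step has a reaction energy in electronic energy between the separate, relaxed molecules of the two sides at ωB97M-V/def2-TZVP//B3LYP-D3(BJ)/def2-SVP in the gas phase that comes to -87.1 kcal/mol. The blind forecast of -74.0 kcal/mol for the reaction energy in electronic energy between the separate, relaxed molecules of the two sides at ωB97M-V/def2-TZVP//B3LYP-D3(BJ)/def2-SVP in the gas phase came out 13.1 kcal/mol too high. The path carries a reaction energy in electronic energy between the minima at the two ends of the path at ωB97M-V/def2-TZVP//B3LYP-D3(BJ)/def2-SVP in the gas phase that comes to -77.5 kcal/mol. The path also carries a reaction energy in electronic energy between the minima at the two ends of the path at B3LYP-D3(BJ)/def2-SVP in the gas phase that comes to -70.6 kcal/mol.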